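`COC(OC)[C:7](/[CH:1]=[N:9]/C)=[N+:2]=[N-:3]`

One new bond has to be made here, N9-N3, and no bond has to be broken outright. C1-C7 rises to a double bond, and N9-C1 and C7-N2 each drop to a single bond. The whole change on one line: `COC(OC)[C:7](/[CH:1]=[N:9]/C)=[N+:2]=[N-:3]>>COC(OC)[c:7]1[cH:1][n:9](C)[n:3][n:2]1`. As drawn, from left to right, this step is a ring closure of an alpha-diazoimine to a 1,2,3-triazole.

Read the left side atom by atom. C7 carries the dimethoxymethyl group and is joined to C1. C1 bears one hydrogen and is double-bonded to N9, and N9 carries a methyl group. C7 is also double-bonded to N2, and N2 is double-bonded to N3, with the formal positive charge on N2 and the formal negative charge on N3. Two arms therefore start from C7, one running through C1 to N9 and the other through N2 to N3, so a link between N9 and N3 closes a ring. The ring on the right has five members, two carbons and three nitrogens, and the right side carries no formal charges. N3 ends up between N2 and N9, and N2 stands next to C7. The methyl group stays on N9, the hydrogen stays on C1 and the dimethoxymethyl group stays on C7. Its two methoxy groups stand outside the bonds that change.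

Anyone planning work with this compound has three things open: the height of the climb, its place on the path, and the way the bonds move. Barriers are counted from the minimum at the reactant end of the path; unless something else is named they are given in electronic energy, in the gas phase, at B3LYP-D3(BJ)/def2-SVP. The bond orders are of Wiberg's kind, in the IAO basis.

The atoms to watch are N9 and N3. At 2% of the stretch of the path in which the bonds change the electronic energy at B3LYP-D3(BJ)/def2-SVP in the gas phase is 5.4 kcal/mol above the minimum at the reactant end of the path, with N9-N3 at 2.63 Å (bond order 0.14).

How high is the top of the climb? The calculation puts it at a barrier of 7.0 kcal/mol in electronic energy above the minimum at the reactant end of the path at B3LYP-D3(BJ)/def2-SVP in the gas phase. A second calculation gives a barrier of 9.1 kcal/mol in electronic energy above the minimum at the reactant end of the path at ωB97M-V/def2-TZVP//B3LYP-D3(BJ)/def2-SVP in the gas phase.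

Where on the path does that top lie? The transition state comes at 30% of the stretch of the path in which the bonds change. And how far have the bond changes come there? Judged by how far the bond changes have come, the transition state is early. In how many stages do the bonds change? Along the path the bonds change in one stage.

The atoms to look at next are again N9 and N3. At 49% of the stretch of the path in which the bonds change the electronic energy at B3LYP-D3(BJ)/def2-SVP in the gas phase is 5.9 kcal/mol above the minimum at the reactant end of the path, with N9-N3 at 2.07 Å (bond order 0.49). The point at 49% of that stretch is not the path's end: its energy stands 29.7 kcal/mol above the minimum at the product end of the path. The step has a -23.8 kcal/mol reaction energy in electronic energy between the minima at the two ends of the path at B3LYP-D3(BJ)/def2-SVP in the gas phase.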